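`CC(C)[C:8]#[CH:5].C[B:2](C)[Cl:3]`

Two bonds have to form, C8-B2 and C5-Cl3, and one has to break, B2-Cl3, in the step `CC(C)[C:8]#[CH:5].C[B:2](C)[Cl:3]>>CC(C)/[C:8](=[CH:5]/[Cl:3])[B:2](C)C`. As drawn, from left to right, this step is a haloboration of an alkyne, boron and the halogen adding to one side over four centres. Partner A is `[CH:5]#[C:8]C(C)C`, which bears C5 and C8, and partner B is `C[B:2](C)[Cl:3]`, which bears B2 and Cl3. The four reacting atoms are thus C8, C5, B2 and Cl3, two from each partner. In partner A, C8 carries the isopropyl group and C5 carries a hydrogen. In partner B, B2 carries two methyl groups besides Cl3. C8-C5, drawn triple in partner A, is drawn double in the product, where C8 holds boron and C5 holds chlorine. Several questions are open from the drawing alone. How far apart are the reacting atoms at the saddle point? Which of the two new bonds has come further there, and how much of the old bond to chlorine has gone? Which partner gives electrons to the other? How high is the climb, and where does the step end?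

The optimised saddle point has C8-B2 at 1.72 Å and C5-Cl3 at 2.37 Å and B2-Cl3 at 2.03 Å at the transition state. The two ends of the path supply the comparison, with B2-Cl3 measuring 1.79 Å at the reactant end of the path, C8-B2 measuring 1.58 Å at the product end of the path and C5-Cl3 measuring 1.76 Å. Lengths alone leave the extent of each change open, and for that the bond orders are needed; bond orders are Wiberg bond orders in the IAO basis and charges are IAO charges, at B3LYP-D3(BJ)/def2-SVP. In the calculation, C8-B2 has covered 64% of the way to its product bond order at the transition state, and C5-Cl3 has covered 29% of the way to its product bond order. For the bond that has to break, B2-Cl3 has covered 41% of the way to its product bond order. Ranking the new bond to boron against the other two, C8-B2 is further along than C5-Cl3 at the transition state, and at the transition state, B2-Cl3 is less advanced than C8-B2. Where does this structure lie between the two ends? Here the three forming and breaking bonds have made 45% of their change in bond order on average at the transition state, and the saddle point is central.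

How do the two bonds at Cl3 behave along the path? The answer is that along the path B2-Cl3 and C5-Cl3 change together, and the path has a single stage.

Next comes the direction of electron flow. At the saddle point, partner A has given up 0.26 e of charge at the transition state, and partner B has taken up 0.26 e of charge at the transition state. The alkyne end that receives chlorine bears -0.24 e on C5 at the reactant end of the path and -0.02 e on C5 at the transition state. The chlorine itself bears -0.12 e on Cl3 at the reactant end of the path and -0.22 e on Cl3 at the transition state.

Now the energies. Throughout, the level is ωB97M-V/def2-TZVP//B3LYP-D3(BJ)/def2-SVP in the gas phase, the energies are given in electronic energy and a barrier is counted from the separated molecules, unless something else is named. The climb to the saddle point comes out as a 19.4 kcal/mol barrier above the separated molecules, in electronic energy at ωB97M-V/def2-TZVP//B3LYP-D3(BJ)/def2-SVP in the gas phase. The step ends at the product with a -8.6 kcal/mol reaction energy between the separate, relaxed molecules of the two sides, in electronic energy at ωB97M-V/def2-TZVP//B3LYP-D3(BJ)/def2-SVP in the gas phase.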